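At the reactant end of the path no bond has started to change, and nothing yet joins the two molecules. I read them the way I read two starting materials on a route plan. One is the nitrile oxide `CC(=O)[C:1]#[N+:7][O-:2]`: a methyl group sits on a carbonyl carbon, that carbonyl carbon sits on C1, C1 is triply bonded to N7, and N7 is bonded to O2. N7 carries a formal plus charge and O2 a formal minus charge. The other is the alkene `O=C(C(F)(F)F)[CH:4]=[CH2:5]`: the methylene end C5 is double bonded to C4, and C4 carries one hydrogen and a carbonyl group, whose carbon in turn carries a trifluoromethyl group. The whole change as drawn is `CC(=O)[C:1]#[N+:7][O-:2].O=C(C(F)(F)F)[CH:4]=[CH2:5]>>CC(=O)[C:1]1=[N:7][O:2][CH2:5][C@H:4]1C(=O)C(F)(F)F`. As drawn, from left to right, this step is a 1,3-dipolar cycloaddition of a nitrile oxide to an alkene.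

Two bonds form, and each of them joins one molecule to the other. C1-C4 is a new carbon-carbon bond, and O2-C5 is a new carbon-oxygen bond. The drawing shows no bond breaking outright. C4-C5 drops to a single bond. C1-N7 is drawn triple in the nitrile oxide and double in the product. N7-O2 is drawn single on both sides, and the two formal charges are gone from the product. The atoms C1, N7, O2, C5 and C4 are the reacting atoms, and at the saddle point they form a ring of five atoms.

The product, `CC(=O)[C:1]1=[N:7][O:2][CH2:5][C@H:4]1C(=O)C(F)(F)F`, has a five-membered ring that runs C1, N7, O2, C5, C4 and closes back on C1. Its one ring double bond lies between C1 and N7.

Now for what the reacting atoms carry. C1 bears the acetyl group, so a carbonyl carbon stands directly on that reacting carbon. C4 bears the trifluoroacetyl group, so a carbonyl carbon stands directly there too, and both ends of the new carbon-carbon bond carry a carbonyl group. The trifluoromethyl group sits on that carbonyl carbon and is one atom removed from C4. C4 keeps its hydrogen and is drawn as a stereocentre in the product. C5 carries two hydrogens and no other group, on both sides of the reaction. N7 and O2 carry no substituent at all. Both carbonyl groups are drawn unchanged from one end of the reaction to the other.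

Energies are electronic, at B3LYP-D3(BJ)/def2-SVP in the gas phase, counted from the complex of the two partners; how far a bond has come means the share made of its change in Wiberg bond order between the path's two ends. 12.9 kcal/mol up to the saddle point, -27.8 kcal/mol from end to end of the path. The saddle point in numbers: C1-C4 2.25 Å (bond order 0.28) and O2-C5 2.13 Å (bond order 0.31). At the saddle point the two forming bonds have come 31% of their way on the mean; its class, 1,461 steps computed alike, has a median of 26%, with eight of ten from 21% to 31%: this step lies at the upper edge of that span, within a point of its end. Up to a reaction energy of -34.6 kcal/mol, their median, these steps make up the more downhill half, with saddle points at a median of 24%; the other half at 29%: in this class the bonds have come less far at the saddle points of the more downhill steps; this step is of the less downhill half. Beside two other classes computed alike, from the most downhill on, each with its median reaction energy and the median of how far the bonds have come at its saddle points: this step's class, 1,461 steps: -34.6 kcal/mol, 26%; a 6 pi electrocyclic ring closure, 174 steps: -22.7 kcal/mol, 40%; a [2+2] cycloreversion of a cyclobutanone to a ketene and an alkene, 32 steps: +22.7 kcal/mol, 52%. A next step of this step's class has 5 points to allow for around the class's median: eight of ten or more of its steps keep within that; less far the more downhill that next step is. For steps of this kind the more reliable ωB97M-V/def2-TZVP puts the reaction energy about 10 kcal/mol lower than B3LYP-D3(BJ)/def2-SVP does, which would make it about -38 kcal/mol for this step. At ωB97M-V/def2-TZVP the median reaction energy for this step's class would be about -45 kcal/mol in place of -34.6 kcal/mol.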